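I start with the drawing: `C/[N:5]=[N+:2](\C)[N-:3]c1ccccc1.CO[C:8]#[CH:7]>>CO[C:8]1=[CH:7][N:3](c2ccccc2)[N:2](C)[N:5]1C`. The left molecule is a chain of three nitrogens. N3 carries a phenyl group and the formal negative charge. N2, the middle nitrogen, carries a methyl group and the formal positive charge. N5 carries a methyl group and is double-bonded to N2. The partner is a terminal alkyne. C8 carries a methoxy group, and C7 carries a hydrogen.

As drawn, from left to right, this step is a 1,3-dipolar cycloaddition of an azimine to an alkyne.

I pair the ends now. N5-C8 forms. N3-C7 forms. These two new bonds close a five-membered ring of N2, N3, C7, C8 and N5. The triple bond C8-C7 is a double bond in the product. N5-N2 drops to a single bond. In the product, C7 keeps its hydrogen and C8 keeps its methoxy group.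

How high is the climb? I set down what a forecaster expected from these structures. The forecaster reasoned that the azimine would sit high in energy. It reasoned that this dipole would react readily. The forecaster expected the polarized alkyne to add further activation.

What about the energy released? The forecaster expected a downhill step, since two pi bonds would be traded for two sigma bonds. It reasoned that consuming the charge-separated dipole would add to that release. The forecaster thought three adjacent nitrogens with repelling lone pairs should trim the release. It thought a methyl and a phenyl on neighbouring nitrogens should trim it too.

I fix the terms now: barriers are counted from the separated molecules; unless something else is named they are given in electronic energy, in the gas phase, at ωB97M-V/def2-TZVP//B3LYP-D3(BJ)/def2-SVP. The calculation gives a 16.2 kcal/mol barrier in electronic energy above the separated molecules at ωB97M-V/def2-TZVP//B3LYP-D3(BJ)/def2-SVP in the gas phase. The blind forecast of 13.0 kcal/mol for the barrier in electronic energy above the separated molecules at ωB97M-V/def2-TZVP//B3LYP-D3(BJ)/def2-SVP in the gas phase lies 3.2 kcal/mol under the calculated value.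

I keep this saddle point and change the kind of energy, one term at a time. Zero-point energy is the vibrational energy that a molecule keeps even at absolute zero. With it I reach a 16.8 kcal/mol barrier in electronic energy with zero-point energy above the separated molecules at ωB97M-V/def2-TZVP//B3LYP-D3(BJ)/def2-SVP in the gas phase. Enthalpy is next, and I arrive at a 16.4 kcal/mol barrier in enthalpy above the separated molecules at ωB97M-V/def2-TZVP//B3LYP-D3(BJ)/def2-SVP in the gas phase. Free energy comes after that, and I write down a 29.3 kcal/mol barrier in free energy (harmonic, 1 atm) above the separated molecules at ωB97M-V/def2-TZVP//B3LYP-D3(BJ)/def2-SVP in the gas phase. Going from electronic energy to free energy (harmonic, 1 atm) at B3LYP-D3(BJ)/def2-SVP in the gas phase raises the barrier, counted from the separated molecules, by 13.2 kcal/mol. Treating the low modes after Grimme, I get a 30.0 kcal/mol barrier in free energy (low modes after Grimme, 1 atm) above the separated molecules at ωB97M-V/def2-TZVP//B3LYP-D3(BJ)/def2-SVP in the gas phase.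

Now the standard state. The harmonic treatment gives a 27.5 kcal/mol barrier in free energy (harmonic, 1 M) above the separated molecules at ωB97M-V/def2-TZVP//B3LYP-D3(BJ)/def2-SVP in the gas phase. The Grimme treatment gives a 28.1 kcal/mol barrier in free energy (low modes after Grimme, 1 M) above the separated molecules at ωB97M-V/def2-TZVP//B3LYP-D3(BJ)/def2-SVP in the gas phase.

Now I turn to where the step leads. I take a reaction energy in electronic energy between the minima at the two ends of the path at ωB97M-V/def2-TZVP//B3LYP-D3(BJ)/def2-SVP in the gas phase that comes to -59.9 kcal/mol. I also note a reaction energy in electronic energy between the minima at the two ends of the path at B3LYP-D3(BJ)/def2-SVP in the gas phase that comes to -55.6 kcal/mol. I finish with a reaction energy in electronic energy between the separate, relaxed molecules of the two sides at ωB97M-V/def2-TZVP//B3LYP-D3(BJ)/def2-SVP in the gas phase that comes to -66.9 kcal/mol. The blind forecast of -48.0 kcal/mol for the reaction energy in electronic energy between the separate, relaxed molecules of the two sides at ωB97M-V/def2-TZVP//B3LYP-D3(BJ)/def2-SVP in the gas phase lies 18.9 kcal/mol over the calculated value.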